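Let us put the reaction on the board, `[H]/N=[CH:4]\[NH:2][C:6](=C)[N:8](N)O>>[H]/N=[CH:4]/[N:8](N)O.C=[C:6]=[NH:2]`, and begin where the forecaster began. The forecaster thought at once of a four-centre fragmentation, with the formimidoyl carbon handed from one nitrogen to the other. Before we go through that reasoning, we read off the drawing ourselves. In the reactant `[H]/N=[CH:4]\[NH:2][C:6](=C)[N:8](N)O`, C4 is bonded to N2, N2 to C6, and C6 to N8, which carries an amino and a hydroxy group. On the product side we have two molecules, `[H]/N=[CH:4]/[N:8](N)O` and `C=[C:6]=[NH:2]`. Between these pictures N8-C4 forms, N2-C4 breaks and N8-C6 breaks, and N2-C6 rises to a double bond. The reacting atoms C4, N2, C6 and N8 make a ring of four atoms at the transition state.

Now the forecaster's argument. The forecaster reasoned that a ring this small should make the barrier high. It reasoned that two breaking bonds would add to the cost. Against that, the forecaster pictured C4 as an electrophilic carbon with a low empty orbital, which the lone pair on N8 could attack much as in an addition. The forecaster argued that the amino and hydroxy neighbours should make N8 a better nucleophile, and that they should also weaken its bond to C6. The barrier was therefore expected to be high, though below that of a pure shift of a sigma bond. On the geometry, the forecaster expected the new bond to C4 to be largely made at the saddle point. The old bond from N2 to C4 should, it thought, be noticeably stretched from its value in the reactant. The forecaster judged the cumulene product to be costly and expected the conjugation of the reactant to be given up, so it expected the saddle point to be late.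

The saddle point and the energies are the RGD1 data set's: electronic energies at B3LYP-D3/TZVP in the gas phase, each side as the set optimised it, each molecule on its own. The set assigned the saddle point to this reaction with a trained classifier and reports no path followed from it at a DFT level. Bond orders (Wiberg, IAO basis) and IAO charges are ours, at B3LYP-D3(BJ)/def2-SVP on the set's geometries.

We take the geometry of the four-membered ring of reacting atoms bond by bond. For the forming bond the optimised saddle point has N8-C4 at 1.62 Å at the transition state, with an N8-C4 bond order of 0.71. On that length, the forecast of 1.60 Å for N8-C4 is 0.02 Å shorter than the calculated value and counts as a hit. Next we turn to the bond that C4 gives up, and here the calculation finds N2-C4 at 2.08 Å, along with an N2-C4 bond order of 0.29. The forecast of 1.75 Å for N2-C4 is 0.33 Å shorter than the calculated value.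

The third side of the ring is the bond between N8 and C6. The computed structure shows N8-C6 at 1.52 Å and an N8-C6 bond order of 0.83. Set beside the other breaking bond, the bond order of N2-C4 at the transition state, 0.29, is smaller than that of N8-C6, 0.83. The fourth side, which is kept on both sides of the arrow, carries an N2-C6 bond order of 1.42 at the transition state.

How far has each bond come at this one picture? For the two bonds at C4, N8-C4 stands at 60% of its change in bond order, and N2-C4 stands at 75% of its change in bond order. For the remaining one, N8-C6 stands at 21% of its change in bond order. We can write the two comparisons with that bond on the board as well: N8-C4 is further along than N8-C6 at the transition state, and at the transition state, N8-C6 is less advanced than N2-C4. Averaging is the last entry in this column: on average the three forming and breaking bonds stand at 52% of their change in bond order at the transition state. Regarding where the saddle point stands between the two sides, the blind forecast that the transition state would be late does not hold: this is a central transition state.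

That leaves the energies. For the two products against the reactant, the data set has a reaction energy that comes to 22.6 kcal/mol. The way back has a reverse barrier of 34.3 kcal/mol above the separate products. In the forward direction we write down a barrier above the reactant that comes to 56.9 kcal/mol. And for this height, the blind forecast of 55.0 kcal/mol for the barrier lies 1.9 kcal/mol under the calculated value and counts as a hit.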